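For the step `C[C@:8]1([CH:7]=O)[CH:1]=[CH:5][CH:3]=[C:2]1c1ccc(Cl)cc1>>C[C:8]1=[C:2](c2ccc(Cl)cc2)[CH:3]=[CH:5][C@@H:1]1[CH:7]=O`, how high is the barrier, how long are C7-C1 and C7-C8 at the transition state, and where does that transition state lie on the path?

Looking at these structures, the forecaster thought that a formyl group should be a willing migrator. The step drawn here, read from left to right, is a [1,5]-sigmatropic shift of an acyl group around a cyclopentadiene ring.

The drawn reactant has a five-membered ring of C8, C1, C5, C3 and C2. C8 is a quaternary carbon: it carries a methyl group and the formyl carbon C7 as well as its two ring neighbours. C2 carries the chlorophenyl group, and the ring holds the double bonds C1-C5 and C3-C2. On the product side C7 sits on C1, which keeps its hydrogen, and the methyl group stays on C8. So C7-C1 forms and C7-C8 breaks in the same step. C8-C2 rises to a double bond, C5-C3 rises to a double bond, C1-C5 drops to a single bond and C3-C2 drops to a single bond.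

The forecaster reasoned that the carbonyl could lie roughly parallel to the diene during the slide. It reasoned that the vacant antibonding orbital of the carbonyl would accept density from the diene. It expected this conjugation to assist the shift and to lower the barrier against that of a simple alkyl group. The forecaster argued that the methyl group on a new double bond should slightly favour the product side. It judged the two sides to be close in energy. It concluded that this balance of bond forming and bond breaking should give a central transition state. The forecaster pictured C7 bridging C8 and C1 with both bonds long and similar. It reasoned that C7-C8 should be the shorter of the two because the bond from a quaternary carbon would need less stretching before the new contact took over.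

Now the energies. What follows is electronic energy at ωB97X-D/def2-TZVP on geometries from B3LYP-D3(BJ)/def2-SVP in the gas phase wherever nothing else is named, with each barrier counted from the reactant at its lowest located minimum. Between the two sides the calculation gives a -0.4 kcal/mol reaction energy in electronic energy between the separate, relaxed molecules of the two sides at ωB97X-D/def2-TZVP//B3LYP-D3(BJ)/def2-SVP in the gas phase. The climb to the transition state comes out as a 14.9 kcal/mol barrier in electronic energy above the reactant at its lowest located minimum at ωB97X-D/def2-TZVP//B3LYP-D3(BJ)/def2-SVP in the gas phase. The blind forecast of 25.0 kcal/mol for the barrier in electronic energy above the reactant at its lowest located minimum at ωB97X-D/def2-TZVP//B3LYP-D3(BJ)/def2-SVP in the gas phase was 10.1 kcal/mol too high.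

The saddle point itself has a single imaginary frequency of 469i cm-1. C7-C1 makes up 52% of the stretching of the two forming and breaking bonds in the imaginary mode, and C7-C8 makes up 48% of the stretching of the two forming and breaking bonds in the imaginary mode. The path runs in one stage, and along the path C7-C8 and C7-C1 change together.

Next, the geometry of the two bonds at C7. The product end of the path has a C7-C1 distance of 1.53 Å at the product end of the path. The optimised saddle point has a C7-C1 distance of 1.84 Å at the transition state. The forecast of 2.15 Å for C7-C1 was 0.31 Å too long. The partner bond enters with a C7-C8 distance of 1.54 Å at the reactant end of the path. At the saddle point the structure then shows a C7-C8 distance of 1.85 Å at the transition state. The forecast of 2.10 Å for C7-C8 was 0.25 Å too long. C7-C1 at the transition state, 1.84 Å, and C7-C8, 1.85 Å, are about the same.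

The bonding at the transition state comes next. The charges are IAO charges and the bond orders are of Wiberg's kind, in the IAO basis, at B3LYP-D3(BJ)/def2-SVP. The two bonds at C7 stand at a bond order of 0.47 for C7-C1 at the transition state and a bond order of 0.45 for C7-C8. Around the ring the calculation has a bond order of 1.24 for C8-C2 and a bond order of 1.46 for C5-C3. The remaining two ring bonds show a bond order of 1.30 for C1-C5 and a bond order of 1.37 for C3-C2. C7-C1 has covered 49% of the way to its product bond order, and C7-C8 has covered 52% of the way to its product bond order. The two forming and breaking bonds have made 50% of their change in bond order on average. The blind forecast that the transition state would be central holds: the transition state is central.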